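`Fc1ccc(/[N:8]=[CH:6]/[O:2][c:4]2ccccc2)cc1`

The bond to be made is C4-N8 and the bond to be broken is C4-O2 in the reaction `Fc1ccc(/[N:8]=[CH:6]/[O:2][c:4]2ccccc2)cc1>>Fc1ccc([N:8]([CH:6]=[O:2])[c:4]2ccccc2)cc1`. As drawn, from left to right, this step is a Chapman rearrangement. The reactant is an aryl imidate that carries two six-membered carbon rings. One is a plain phenyl ring, attached through its ring carbon C4 to O2. The other is a para-fluorophenyl ring, attached to N8, with the fluorine on the ring carbon opposite the point of attachment. Between the two rings lies a chain of three atoms, O2, C6 and N8. C6 is the middle atom of that chain: it bears one hydrogen, a single bond to O2 and a double bond to N8. N8 bears no hydrogen. Both structures are neutral and have the same atoms, and one molecule is the whole of the reactant side, so the step is an isomerisation. Four bonds change. C4-O2 breaks and C4-N8 forms, so the phenyl ring is attached to nitrogen in the product. O2-C6 rises to a double bond, and C6-N8 drops to a single bond. The fluorine, the para-fluorophenyl ring and the hydrogen on C6 keep their attachments as drawn. The product is a tertiary formamide: N8 now bears both rings and the formyl carbon C6, and C6 bears its hydrogen and a double bond to O2. In this class one molecule passes through the saddle point; level, geometries and harmonic frequencies: B3LYP-D3(BJ)/def2-SVP, gas phase; both barriers count from the reactant at its lowest located minimum. Added here is the change in zero-point energy, the energy that a molecule's vibrations keep even at absolute zero. A correction of -1.8 kcal/mol leads from 44.8 kcal/mol in electronic energy to 43.0 kcal/mol with zero-point energy. Over 127 counted reactions of the class: a median of -1.7 kcal/mol, -1.9 kcal/mol to -1.4 kcal/mol for four in five. Among these reactions a correction of -1.7 kcal/mol brought the electronic barrier to the one with zero-point energy, within a margin of 0.3 kcal/mol, in at least four cases in five. What the median correction gives here, 43.1 kcal/mol, misses the computed 43.0 kcal/mol by 0.1 kcal/mol: inside the margin.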